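Read the groups at the reacting atoms straight off the drawing, `Clc1cccc([N:7]=[N+:8]=[N-:1])c1.C1[CH:2]=[CH:5]1>>Clc1cccc([N:7]2[N:8]=[N:1][C@H:5]3C[C@@H:2]23)c1`: an aryl ring sits on N7, and a methylene carbon is joined to both C2 and C5. As drawn, from left to right, this step is a 1,3-dipolar cycloaddition of an azide to an alkene. What are the two molecules on the left? One is an aryl azide: its nitrogen chain is N7, N8, N1, with a formal plus charge on N8 and a formal minus charge on N1, and its ring carries a chlorine meta to N7. N1, the end of that chain, bears no group at all beyond N8. The other molecule is cyclopropene, a three-membered ring with C2-C5 as its double bond, and each of these two carbons bears one hydrogen. And on the right? You have one neutral molecule, a fused bicycle, in which a five-membered ring of N7, N8, N1, C5 and C2 shares the C2-C5 edge with the three-membered ring. Which bonds are new? Two: N7-C2 forms and N1-C5 forms. Which are gone? No bond breaks as drawn; N7-N8 drops to a single bond, and C2-C5 drops to a single bond. You will also see that C2 and C5 are drawn as stereocentres in the product. All energies are electronic energies in the gas phase; a reaction energy is the difference between the separate, relaxed molecules of the two sides; one set of geometries, optimised at B3LYP-D3(BJ)/def2-SVP, serves both levels. This step's reaction energy reads -53.4 kcal/mol at M06-2X/def2-TZVP and -57.1 kcal/mol at ωB97M-V/def2-TZVP: a shift of -3.7 kcal/mol. In this class, with 636 steps counted, the same change of level shifts the reaction energy by -3.4 kcal/mol in the median, by -4.0 kcal/mol to -2.8 kcal/mol in eight of ten; among those counted, this step lies inside that span. With a further step of this class in hand, take 3.4 kcal/mol off the value at M06-2X/def2-TZVP, and the result estimates that step's reaction energy at ωB97M-V/def2-TZVP; 0.6 kcal/mol is the margin, that span's farthest reach from its median; such a margin covers the move from one level to the other and says nothing of the error left at the second. Applied to this step, the rule turns -53.4 kcal/mol into -56.8 kcal/mol (less 3.4 kcal/mol), against -57.1 kcal/mol at ωB97M-V/def2-TZVP; the two values lie 0.3 kcal/mol apart, inside the margin.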